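`O=[S@@:1]1[CH2:8][C:7](Oc2ccccc2)=[CH:3][CH2:2][O:4]1`

Two bonds have to be broken, C8-S1 and C2-O4, in the reaction `O=[S@@:1]1[CH2:8][C:7](Oc2ccccc2)=[CH:3][CH2:2][O:4]1>>O=[S:1]=[O:4].c1ccc(O[C:7](=[CH2:8])[CH:3]=[CH2:2])cc1`. Between atoms that are unconnected in the reactant, no bond has to be made; what has to be made is bond order, along links that already exist. The reactant `O=[S@@:1]1[CH2:8][C:7](Oc2ccccc2)=[CH:3][CH2:2][O:4]1` is a ring of six atoms, running from S1 through C8, C7, C3, C2 and O4 back to S1. Cutting the two named ring bonds divides this ring into the pair S1 and O4 on one side and the four-carbon chain C8, C7, C3, C2 on the other. The pair, with the oxygen drawn on S1 outside the ring, leaves as `O=S=O`, and the chain remains as the diene `C=CC(=C)Oc1ccccc1`. As drawn, from left to right, this step is a retro-hetero-Diels-Alder loss of sulfur dioxide from a sultine to a diene.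

One of the two breaking bonds joins carbon to sulfur, and the other joins carbon to oxygen. Along the chain, C8-C7 rises to a double bond and C3-C2 rises to a double bond, while C7-C3, the double bond of the ring, drops to a single bond. In the departing fragment, O4-S1 rises to a double bond. Six bonds therefore change in this one step, two of them breaking and four changing their order.

The reacting atoms carry few groups. C8 and C2 are methylene carbons: C8 stands between S1 and C7, and C2 stands between C3 and O4. Both become the terminal methylene carbons of the diene. C3 bears one hydrogen. C7 bears the phenoxy group, attached through its ether oxygen, and keeps it in the product, where C7 is an inner carbon of the diene. The substitution is thus unequal along the chain: the phenoxy-bearing C7 is bonded directly to C8, the carbon end of the carbon-sulfur bond, whereas C3 separates C7 from C2, the carbon end of the carbon-oxygen bond. S1 bears the oxygen outside the ring and is drawn with a defined configuration, which is lost in the symmetrical product. At the saddle point the six reacting atoms form a ring, and its shape is exo.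

How far a bond has come means the share that it has made of its change in Wiberg bond order between the path's two ends; energies are electronic, at B3LYP-D3(BJ)/def2-SVP, in the gas phase, counted from the minimum at the reactant end of the path. This step's barrier is 15.5 kcal/mol and its reaction energy +3.1 kcal/mol. At the saddle point C8-S1 measures 2.22 Å (bond order 0.48) and C2-O4 measures 1.98 Å (bond order 0.40). There the two breaking bonds have come 52% of their way on the mean; in its class, 85 steps computed alike, the median is 55% and eight of ten lie between 52% and 57%: this step lies at the lower edge of that span, within a point of its end. Halved at the median of their reaction energies, +7.3 kcal/mol, these steps show a median of 54% at the saddle points of the less uphill half and of 57% in the other half: in this class the bonds have come less far at the saddle points of the less uphill steps; this step is of the less uphill half. Its class beside two others computed alike, in the order of their median reaction energies; each gives that median and the median of how far the bonds have come at the saddle points: a 1,3-dipolar cycloaddition of an azomethine ylide to an alkyne, 126 steps: -67.5 kcal/mol, 21%; a transfer of two hydrogens from an amine borane to a carbonyl group, 151 steps: -16.4 kcal/mol, 38%; this step's class, 85 steps: +7.3 kcal/mol, 55%. A next step of this step's class has 3 points to allow for around the class's median: eight of ten or more of its steps keep within that; less far the less uphill that next step is.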